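The step as drawn is `F/[CH:2]=[CH:4]/[CH:6]=[CH2:7].O=C(C(F)(F)F)[C:8]1=[CH:1]CCC1>>O=C(C(F)(F)F)[C@:8]12CCC[C@H:1]1[CH2:7][CH:6]=[CH:4][C@@H:2]2F`. The diene carries a fluorine atom on C2, at one terminus of its four-carbon chain; the other terminus, C7, is a methylene end, and the inner atoms C4 and C6 carry hydrogen only. In the other reactant, C8 holds the carbonyl group with its trifluoromethyl group, and C1 holds one hydrogen. The double bond between these two atoms belongs to a ring of five carbons. Two bonds form, C7-C1 and C2-C8, and a new ring closes through C1, C7, C6, C4, C2 and C8. C1-C8, C7-C6 and C4-C2 each drop to a single bond, and C6-C4 rises to a double bond. In the product, C2 with its fluorine atom is bonded directly to C8 with its carbonyl group.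

As drawn, from left to right, this step is a Diels-Alder reaction. The group on the reacting carbon of the ring sits under the diene's two inner atoms, and the ring that holds the reacting double bond points away from them.

How high does this step climb from the separated molecules? How far does that height move from one kind of energy to the next? And where does the path end?

A height needs a convention: energies are given in electronic energy at ωB97M-V/def2-TZVP//B3LYP-D3(BJ)/def2-SVP in the gas phase and a barrier is counted from the separated molecules, unless something else is named. The calculation gives a barrier of 16.1 kcal/mol above the separated molecules, in electronic energy at ωB97M-V/def2-TZVP//B3LYP-D3(BJ)/def2-SVP in the gas phase. The saddle point stays the same through everything that comes next; only the kind of energy changes.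

The next kind of energy carries a barrier of 18.0 kcal/mol above the separated molecules, in electronic energy with zero-point energy at ωB97M-V/def2-TZVP//B3LYP-D3(BJ)/def2-SVP in the gas phase. Enthalpy brings a barrier of 17.1 kcal/mol above the separated molecules, in enthalpy at ωB97M-V/def2-TZVP//B3LYP-D3(BJ)/def2-SVP in the gas phase. Free energy in its harmonic form gives a barrier of 31.9 kcal/mol above the separated molecules, in free energy (harmonic, 1 atm) at ωB97M-V/def2-TZVP//B3LYP-D3(BJ)/def2-SVP in the gas phase.

In the treatment of low modes after Grimme, the entropy of each vibration lies between that of a harmonic oscillator and that of a free rotor, closer to the rotor the softer the vibration, while zero-point energy and enthalpy stay harmonic. That treatment gives a barrier of 32.5 kcal/mol above the separated molecules, in free energy (low modes after Grimme, 1 atm) at ωB97M-V/def2-TZVP//B3LYP-D3(BJ)/def2-SVP in the gas phase.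

The standard state comes next, and the harmonic treatment now gives a barrier of 30.0 kcal/mol above the separated molecules, in free energy (harmonic, 1 M) at ωB97M-V/def2-TZVP//B3LYP-D3(BJ)/def2-SVP in the gas phase. Low modes after Grimme at that standard state give a barrier of 30.6 kcal/mol above the separated molecules, in free energy (low modes after Grimme, 1 M) at ωB97M-V/def2-TZVP//B3LYP-D3(BJ)/def2-SVP in the gas phase.

The step has a reaction energy that comes to -36.5 kcal/mol between the minima at the two ends of the path, in electronic energy at ωB97M-V/def2-TZVP//B3LYP-D3(BJ)/def2-SVP in the gas phase. It also has a reaction energy that comes to -32.2 kcal/mol between the minima at the two ends of the path, in electronic energy at B3LYP-D3(BJ)/def2-SVP in the gas phase.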